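In furan, `o1[cH:8][cH:1][cH:7][cH:2]1`, C2 and C8 are the two carbons bonded to the ring oxygen; C2 bears C7, C8 bears C1, and C1 and C7 are bonded to each other. In the partner, `CNC(=O)[CH:4]=[CH2:5]`, C4 bears the methylcarbamoyl group, and C5 is an unsubstituted methylene end. The reaction as drawn is `o1[cH:8][cH:1][cH:7][cH:2]1.CNC(=O)[CH:4]=[CH2:5]>>CNC(=O)[C@@H:4]1[C@@H:2]2O[C@@H:8]([CH:1]=[CH:7]2)[CH2:5]1`. Two bonds form, C8-C5 and C2-C4, and at the transition state the reacting atoms make a ring of six atoms. In the adduct C1-C7 has risen to a double bond, while C8-C1 and C7-C2 have dropped to single bonds. C5-C4 drops to a single bond as well. The ring oxygen stays bonded to C2 and C8 and ends as a bridge between them.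

Both paths make these same bonds and go by different names: the exo path leads to `CNC(=O)[C@H:4]1[CH2:5][C@@H:8]2[CH:1]=[CH:7][C@H:2]1O2`, the endo path to `CNC(=O)[C@@H:4]1[CH2:5][C@@H:8]2[CH:1]=[CH:7][C@H:2]1O2`. On the endo path the methylcarbamoyl group points towards the diene's two inner carbons, and on the exo path it points away from them. In both transition states the carbonyl group on C4 is s-cis, with its oxygen on the same side of its bond to C4 as the double bond C5-C4.

The forecaster pictured furan as a poor diene. The forecaster reasoned that the amide group would activate the alkene only modestly. It expected a small attraction between the carbonyl carbon and the furan ring in the endo arrangement. The forecaster thought that the oxygen bridge would give the exo amide a roomy position. The forecaster argued that dispersion would pull the two barriers together by favouring the compact endo arrangement. The forecaster expected that the exo path would have the slightly lower barrier, and that the gap would be small enough to count the two as the same.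

What follows is electronic energy at ωB97M-V/def2-TZVP on geometries from B3LYP-D3(BJ)/def2-SVP in the gas phase, with each barrier counted from the separated molecules, wherever nothing else is named. The blind forecast that the two barriers would come out about the same does not hold: the barrier in electronic energy above the separated molecules at ωB97M-V/def2-TZVP//B3LYP-D3(BJ)/def2-SVP in the gas phase on the endo path, 18.8 kcal/mol, is lower than that on the exo path, 20.5 kcal/mol. As for the size of the gap between them, the blind forecast of 0.7 kcal/mol for the gap between the two barriers in electronic energy above the separated molecules at ωB97M-V/def2-TZVP//B3LYP-D3(BJ)/def2-SVP in the gas phase came out 1.0 kcal/mol too small. In the calculation, the barrier in electronic energy above the separated molecules at ωB97M-V/def2-TZVP//B3LYP-D3(BJ)/def2-SVP in the gas phase of the endo path lies 1.7 kcal/mol below that of the exo path, and the endo path is favoured over the exo path, of the paths computed.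

Charges are IAO charges and bond orders are Wiberg bond orders in the IAO basis, at B3LYP-D3(BJ)/def2-SVP. How far along the path do the two saddle points stand? The transition state is central in both paths. Set side by side, the two paths are about the same in the mean share of their change in bond order that the two forming bonds have made, the charge on C8, the charge on C2, the charge on C5, the charge on C4 and the synchronicity, all at the transition state. For the two adducts, the reaction energy in electronic energy between the separate, relaxed molecules of the two sides at ωB97M-V/def2-TZVP//B3LYP-D3(BJ)/def2-SVP in the gas phase on the exo path, -15.9 kcal/mol, is lower than that on the endo path, -13.5 kcal/mol. Counted on the geometries' own level, the barrier in electronic energy above the separated molecules at B3LYP-D3(BJ)/def2-SVP in the gas phase on the exo path, 17.2 kcal/mol, is higher than that on the endo path, 15.3 kcal/mol.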